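On seeing `C[C:5]1=[C:4](N)[C@@H:7]([O:1]O)C1>>C[C@@:5]1([O:1]O)C[CH:7]=[C:4]1N` the forecaster thought of a hydroperoxy group shifting between the two ends of a three-carbon unit held inside a four-membered ring. Let's read that drawing together, so that you can follow the thought. Take the left-hand structure. C5 carries the methyl group and a double bond to C4. C4 carries the amino group, and C7 carries a hydrogen and O1, the inner oxygen of the hydroperoxy group. A ring methylene links C7 back to C5, so the ring has four atoms. Now look to the right: O1 sits on C5, and C7, still bearing its hydrogen, is double-bonded to C4. So what has to happen? C5-O1 forms, C7-O1 breaks, C4-C5 drops to a single bond and C7-C4 rises to a double bond.

How would you go on from there with no computer at hand? The forecaster reasoned that C5 and C7 should lie close together across so small a ring. It expected the oxygen to need only a short trip and to bridge both carbons at the saddle point. It judged such a bridged passage to be plausible.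

And where would the charge go? The forecaster pictured the hydroperoxy fragment with a partial negative charge and the three ring carbons sharing a positive one. It reasoned that the methyl group on C5 should stabilise that positive charge. It also reasoned that the amino group on C4 should lower the cost of separating the charges. The small ring was thought to keep the positive fragment from relaxing. The forecaster concluded that the barrier should stay high on that account.

What about the position of the transition state? The forecaster judged that reactant and product should lie close in energy. It concluded that the transition state should be central, with both carbon-oxygen bonds stretched to a similar degree. It expected C5-O1 to be the slightly longer of the two, at the tertiary carbon.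

Now we turn to the calculation. What follows is electronic energy at M06-2X/def2-TZVP on geometries from B3LYP-D3(BJ)/def2-SVP in the gas phase wherever nothing else is named, with each barrier counted from the minimum at the reactant end of the path. How high is the climb from `CC1=C(N)[C@@H](OO)C1` to the saddle point? The calculation reports a barrier in electronic energy above the minimum at the reactant end of the path at M06-2X/def2-TZVP//B3LYP-D3(BJ)/def2-SVP in the gas phase that comes to 64.3 kcal/mol. The blind forecast of 35.0 kcal/mol for the barrier in electronic energy above the minimum at the reactant end of the path at M06-2X/def2-TZVP//B3LYP-D3(BJ)/def2-SVP in the gas phase was 29.3 kcal/mol too low. Across the whole step from `CC1=C(N)[C@@H](OO)C1` to `C[C@@]1(OO)CC=C1N` there is a reaction energy of -0.1 kcal/mol in electronic energy between the minima at the two ends of the path at M06-2X/def2-TZVP//B3LYP-D3(BJ)/def2-SVP in the gas phase. The path has a single stage.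

Next, you should look at the geometry, beginning with the bond that breaks. It starts out with C7-O1 measuring 1.41 Å at the reactant end of the path. The optimised saddle point has C7-O1 measuring 2.20 Å at the transition state. The forecast of 2.00 Å for C7-O1 was 0.20 Å too short.

Now take the new bond, and read it from the other end of the path. The product has C5-O1 measuring 1.43 Å at the product end of the path. At the saddle point you find C5-O1 measuring 2.25 Å at the transition state. The forecast of 2.10 Å for C5-O1 was 0.15 Å too short, which counts as a hit. Side by side, C5-O1 at the transition state, 2.25 Å, is longer than C7-O1, 2.20 Å.

Lengths are only one way of looking at a saddle point, so we need a definition for the next quantities. Charges are IAO charges and bond orders are Wiberg bond orders in the IAO basis, at B3LYP-D3(BJ)/def2-SVP. The two carbon-oxygen bonds show a C5-O1 bond order of 0.32 at the transition state and a C7-O1 bond order of 0.35. Inside the ring, the same structure has a C4-C5 bond order of 1.32 and a C7-C4 bond order of 1.35.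

What about the atoms that trade the oxygen? Compare a charge of -0.06 e on C5 at the reactant end of the path with a charge of 0.12 e on C5 at the transition state. Then set a charge of 0.10 e on C7 at the reactant end of the path beside a charge of -0.05 e on C7 at the transition state. For the migrating oxygen, take a charge of -0.24 e on O1 at the reactant end of the path and a charge of -0.41 e on O1 at the transition state.

Where, then, does the saddle point stand between the two ends of the path? C5-O1 has covered 32% of the way to its product bond order. C7-O1 has covered 64% of the way to its product bond order. The two forming and breaking bonds have made 48% of their change in bond order on average. The blind forecast that the transition state would be central holds: the transition state is central.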